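The bromo member: `C[C:3]1=[C:4](Br)[C:10](=O)[C:8](=[O:5])[N:1]1C>>C/[C:3]([C:4](Br)=[C:10]=O)=[N:1]\C.[C-:8]#[O+:5]`

The trifluoromethyl member: `C[C:3]1=[C:4](C(F)(F)F)[C:10](=[O:6])[C:8](=[O:5])[N:1]1C>>C/[C:3]([C:4](C(F)(F)F)=[C:10]=[O:6])=[N:1]\C.[C-:8]#[O+:5]`

The two reactions shown share their class: either one, taken from left to right as drawn, is a loss of carbon monoxide from a pyrrole-2,3-dione to an imidoylketene.

The bromo member carries a bromine atom on C4 where the trifluoromethyl member carries a trifluoromethyl group, and this is the single change between the two structures. On the left-hand side of each reaction stands one molecule, a five-membered ring that holds one nitrogen atom and two neighbouring carbonyl groups. The ring runs from N1 through C3, C4, C10 and C8 back to N1, with a methyl group on N1, a methyl group on C3 and a double bond between C3 and C4. On the right-hand side stand two molecules: an open-chain ketene and carbon monoxide, which consists of C8 and O5. N1-C8 breaks and C8-C10 breaks, which opens the ring and detaches C8 with O5. No pair of atoms is newly joined. N1-C3 rises to a double bond, C10-C4 rises to a double bond, and C8-O5 is drawn as a triple bond on the right-hand side. C4-C3 drops to a single bond. The changed group sits on C4 on both sides. C4 is itself an atom whose bonds change, and it stands next to C10, an end of the broken C8-C10. On the left-hand side the group is on a ring carbon; on the right-hand side it is on the ketene carbon bonded to C3 and C10.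

The four numbers rest on the structures optimised at B3LYP-D3(BJ)/def2-SVP; what is compared throughout is the electronic reaction energy in the gas phase; right-hand side less left-hand side, taken between the separate, relaxed molecules of the two sides: that is either member's reaction energy; lower means more negative or less positive, and a lower member is named only where the two differ by more than 1.0 kcal/mol. At B3LYP-D3(BJ)/def2-SVP the bromo member shows a reaction energy of 46.4 kcal/mol, the trifluoromethyl member one of 43.0 kcal/mol: a difference of 3.4 kcal/mol, and the trifluoromethyl member lies lower. The bromo member has a reaction energy of 37.9 kcal/mol at B3LYP-D3(BJ)/def2-TZVP, the trifluoromethyl member one of 34.4 kcal/mol, so that the trifluoromethyl member lies 3.5 kcal/mol lower. The trifluoromethyl member's reaction energy less the bromo member's equals the energy of an exchange on paper, in which the trifluoromethyl member's reaction runs forwards and the bromo member's backwards. On going from B3LYP-D3(BJ)/def2-SVP to B3LYP-D3(BJ)/def2-TZVP the reaction energy of the bromo member shifts by -8.5 kcal/mol, the one of the trifluoromethyl member by -8.6 kcal/mol; with its sign, the difference is -3.4 kcal/mol before and -3.5 kcal/mol after the change, 0.1 kcal/mol apart. Within the class (252 counted pairs from 158 reactions), by size, reaction energies shift by 9.0 kcal/mol in the median and differences change by 0.3 kcal/mol; eight in ten differences change by no more than 0.6 kcal/mol; for the 196 pairs that can be ranked at B3LYP-D3(BJ)/def2-SVP, the ranking at B3LYP-D3(BJ)/def2-TZVP is the same in 187, reversed in none and too close to call in 9; this pair was itself counted for the class. If a pair is a new one of this class, the difference at B3LYP-D3(BJ)/def2-TZVP can be put equal to the one at B3LYP-D3(BJ)/def2-SVP, a rule that is off by 0.6 kcal/mol or less eight times out of ten; of the 196 ranked pairs the ranking survives in 187; for a single reaction energy the median shift is 9.0 kcal/mol: at least twice a difference's 0.3 kcal/mol; what is measured is the change of level, not the error of either level. Held against that rule, this pair's difference changes by 0.1 kcal/mol, within the rule's 0.6 kcal/mol; the trifluoromethyl member stays the lower member, at B3LYP-D3(BJ)/def2-SVP and at B3LYP-D3(BJ)/def2-TZVP.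

How often such an estimate holds was counted on some computed cases of the class; for further cases it may hold less often.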